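What do the drawn structures alone tell us? The diene `[CH2:6]=[CH:1][C:4](=[CH2:8])Br` carries a bromine on its inner carbon C4, which sits between the methylene end C8 and the carbon C1; C1 in turn is joined to the other methylene end, C6. The alkene `[CH2:5]=[C:2](Br)C(=O)OC` carries both a bromine and the methyl ester group on C2, while C5 is an unsubstituted methylene end. In the product `COC(=O)[C@@:2]1(Br)[CH2:5][CH2:6][CH:1]=[C:4](Br)[CH2:8]1` a six-membered ring has closed. C6-C5 forms and C8-C2 forms. C6-C1, C4-C8 and C5-C2 each drop to a single bond, and C1-C4 rises to a double bond. In the ring, the two bromine-bearing carbons C2 and C4 are separated only by C8. The saddle point is an exo one, with a ring of six reacting atoms.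

How high would one put the climb with nothing but these drawings? The forecaster reasoned that the ester group should make the alkene a willing partner. It thought that the bromine on the diene would change little. It expected the fully substituted C2, and the nearness of the two bromine-bearing carbons, to put the barrier somewhat above that of a plain acrylate addition. For the reaction energy, the forecaster reasoned that trading two pi bonds for two sigma bonds should release a good deal of energy, and it expected the substituted carbon to take some of that back.

Before any energy is quoted, one has to know what kind it is: barriers are counted from the separated molecules; unless something else is named they are given in electronic energy, in the gas phase, at ωB97M-V/def2-TZVP//B3LYP-D3(BJ)/def2-SVP. On that footing the saddle point stands as a 17.9 kcal/mol barrier in electronic energy above the separated molecules at ωB97M-V/def2-TZVP//B3LYP-D3(BJ)/def2-SVP in the gas phase. On the height of the climb, the blind forecast of 19.0 kcal/mol for the barrier in electronic energy above the separated molecules at ωB97M-V/def2-TZVP//B3LYP-D3(BJ)/def2-SVP in the gas phase lies 1.1 kcal/mol over the calculated value and counts as a hit. The energy of the whole step is another matter: the blind forecast of -37.0 kcal/mol for the reaction energy in electronic energy between the separate, relaxed molecules of the two sides at ωB97M-V/def2-TZVP//B3LYP-D3(BJ)/def2-SVP in the gas phase lies 14.5 kcal/mol over the calculated value.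

Is that barrier the only number this saddle point can bear? What has to be known next is what other levels give for the same geometries: with the saddle point and the minima on both sides kept as optimised at B3LYP-D3(BJ)/def2-SVP, the barrier in electronic energy above the separated molecules in the gas phase comes to 10.9 kcal/mol at B3LYP-D3(BJ)/def2-SVP, 9.3 kcal/mol at PBE0-D3(BJ)/def2-SVP, 15.6 kcal/mol at ωB97X-D/def2-SVP and 17.9 kcal/mol at ωB97M-V/def2-TZVP. Against the geometry's own level, going from B3LYP-D3(BJ)/def2-SVP to PBE0-D3(BJ)/def2-SVP//B3LYP-D3(BJ)/def2-SVP, in electronic energy in the gas phase, lowers the barrier, counted from the separated molecules, by 1.7 kcal/mol. Likewise, going from B3LYP-D3(BJ)/def2-SVP to ωB97X-D/def2-SVP//B3LYP-D3(BJ)/def2-SVP, in electronic energy in the gas phase, raises the barrier, counted from the separated molecules, by 4.7 kcal/mol.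

What does a surrounding medium do? For toluene, going from the gas phase to a conductor-like polarizable continuum model of toluene at B3LYP-D3(BJ)/def2-SVP, in electronic energy, moves the barrier, counted from the separated molecules, by 0.0 kcal/mol, which counts as about the same, and going from the gas phase to the SMD (solvation model based on density) continuum model of toluene at B3LYP-D3(BJ)/def2-SVP, in electronic energy, moves the barrier, counted from the separated molecules, by 0.3 kcal/mol, which counts as about the same. For acetonitrile, going from the gas phase to a conductor-like polarizable continuum model of acetonitrile at B3LYP-D3(BJ)/def2-SVP, in electronic energy, moves the barrier, counted from the separated molecules, by 0.1 kcal/mol, which counts as about the same, and going from the gas phase to the SMD (solvation model based on density) continuum model of acetonitrile at B3LYP-D3(BJ)/def2-SVP, in electronic energy, moves the barrier, counted from the separated molecules, by 0.8 kcal/mol, which counts as about the same.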